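In `C[SiH:8](C)[C@@H:3]1[CH:5]=[CH:6][CH:2]=[C:7]1Br>>C[SiH:8](C)[C@H:5]1[CH:3]=[C:7](Br)[CH:2]=[CH:6]1` the dimethylsilyl group sits on C3, the one saturated carbon of a five-membered ring. C3 has C7 on one side and C5 on the other. C7 carries the bromine, and C5 carries a hydrogen.

As drawn, from left to right, this step is a [1,5]-sigmatropic shift of a silyl group around a cyclopentadiene ring.

Which bonds change? Si8-C5 forms and Si8-C3 breaks. C3-C7 rises to a double bond, and C6-C2 rises to a double bond. C5-C6 drops to a single bond, and C2-C7 drops to a single bond. The bromine stays on C7.

What might the structures alone suggest about the climb and about the two ends? The forecaster reasoned that silicon would be an excellent migrating group. It reasoned that long polarizable bonds would let silicon bridge C3 and C5 at once. The forecaster expected a well stabilized saddle point with the silyl group midway between these carbons. The forecaster assumed that the dimethylsilyl group carried nothing that would raise the barrier unusually. The forecaster judged that the bromine on C7 would perturb the diene only mildly. The two isomers should differ little in energy. The forecaster pictured the silyl group on C3 as pressing against the bromine on neighbouring C7. It concluded that the product should lie below the reactant once these groups stood apart.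

How high is the barrier? The level is ωB97M-V/def2-TZVP//B3LYP-D3(BJ)/def2-SVP in the gas phase and the energies are given in electronic energy, unless something else is named; a barrier is counted from the reactant at its lowest located minimum. The calculation gives a barrier of 13.6 kcal/mol in electronic energy above the reactant at its lowest located minimum at ωB97M-V/def2-TZVP//B3LYP-D3(BJ)/def2-SVP in the gas phase. The blind forecast of 15.0 kcal/mol for the barrier in electronic energy above the reactant at its lowest located minimum at ωB97M-V/def2-TZVP//B3LYP-D3(BJ)/def2-SVP in the gas phase lies 1.4 kcal/mol over the calculated value and counts as a hit.

Does the kind of energy move that figure? Counting zero-point energy leaves a barrier of 13.3 kcal/mol in electronic energy with zero-point energy above the reactant at its lowest located minimum at ωB97M-V/def2-TZVP//B3LYP-D3(BJ)/def2-SVP in the gas phase. Next in the sequence stands a barrier of 12.9 kcal/mol in enthalpy above the reactant at its lowest located minimum at ωB97M-V/def2-TZVP//B3LYP-D3(BJ)/def2-SVP in the gas phase. The harmonic treatment then yields a barrier of 13.8 kcal/mol in free energy (harmonic, 1 atm) above the reactant at its lowest located minimum at ωB97M-V/def2-TZVP//B3LYP-D3(BJ)/def2-SVP in the gas phase. Low modes treated after Grimme leave a barrier of 13.7 kcal/mol in free energy (low modes after Grimme, 1 atm) above the reactant at its lowest located minimum at ωB97M-V/def2-TZVP//B3LYP-D3(BJ)/def2-SVP in the gas phase. For a dissolved species, the standard state of a free energy is the fixed reference concentration at which that free energy is counted. The harmonic treatment on this footing shows a barrier of 13.8 kcal/mol in free energy (harmonic, 1 M) above the reactant at its lowest located minimum at ωB97M-V/def2-TZVP//B3LYP-D3(BJ)/def2-SVP in the gas phase. The Grimme treatment on the same footing shows a barrier of 13.7 kcal/mol in free energy (low modes after Grimme, 1 M) above the reactant at its lowest located minimum at ωB97M-V/def2-TZVP//B3LYP-D3(BJ)/def2-SVP in the gas phase.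

What do other levels give for the same structures? Keeping the structures of the saddle point and of the minima on both sides as B3LYP-D3(BJ)/def2-SVP gave them, the barrier in electronic energy above the reactant at its lowest located minimum in the gas phase is 15.4 kcal/mol at B3LYP-D3(BJ)/def2-SVP, 12.8 kcal/mol at M06-2X/6-31G(d), 12.3 kcal/mol at PBE0-D3(BJ)/def2-TZVP, 15.2 kcal/mol at ωB97X-D/def2-SVP and 13.6 kcal/mol at ωB97M-V/def2-TZVP. Each can also be set against the level that made the geometries. In electronic energy in the gas phase, the change from B3LYP-D3(BJ)/def2-SVP to M06-2X/6-31G(d)//B3LYP-D3(BJ)/def2-SVP lowers the barrier, counted from the reactant at its lowest located minimum, by 2.6 kcal/mol. In electronic energy in the gas phase, the change from B3LYP-D3(BJ)/def2-SVP to PBE0-D3(BJ)/def2-TZVP//B3LYP-D3(BJ)/def2-SVP lowers the barrier, counted from the reactant at its lowest located minimum, by 3.1 kcal/mol. In electronic energy in the gas phase, the change from B3LYP-D3(BJ)/def2-SVP to ωB97X-D/def2-SVP//B3LYP-D3(BJ)/def2-SVP moves the barrier, counted from the reactant at its lowest located minimum, by 0.2 kcal/mol, which counts as about the same.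

Solvent comes last, with two continuum models for each of two media. Going from the gas phase to a conductor-like polarizable continuum model of toluene at B3LYP-D3(BJ)/def2-SVP, in electronic energy, moves the barrier, counted from the reactant at its lowest located minimum, by 0.4 kcal/mol, which counts as about the same, and going from the gas phase to the SMD (solvation model based on density) continuum model of toluene at B3LYP-D3(BJ)/def2-SVP, in electronic energy, moves the barrier, counted from the reactant at its lowest located minimum, by 0.5 kcal/mol, which counts as about the same. Going from the gas phase to a conductor-like polarizable continuum model of acetonitrile at B3LYP-D3(BJ)/def2-SVP, in electronic energy, moves the barrier, counted from the reactant at its lowest located minimum, by 0.9 kcal/mol, which counts as about the same, and going from the gas phase to the SMD (solvation model based on density) continuum model of acetonitrile at B3LYP-D3(BJ)/def2-SVP, in electronic energy, lowers the barrier, counted from the reactant at its lowest located minimum, by 1.1 kcal/mol.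

Where does the step lead? The path ends with a reaction energy of 0.7 kcal/mol in electronic energy between the minima at the two ends of the path at B3LYP-D3(BJ)/def2-SVP in the gas phase. The step shows a reaction energy of 0.2 kcal/mol in electronic energy between the minima at the two ends of the path at ωB97M-V/def2-TZVP//B3LYP-D3(BJ)/def2-SVP in the gas phase. The isomers have a reaction energy of 0.2 kcal/mol in electronic energy between the separate, relaxed molecules of the two sides at ωB97M-V/def2-TZVP//B3LYP-D3(BJ)/def2-SVP in the gas phase. The blind forecast of -1.5 kcal/mol for the reaction energy in electronic energy between the separate, relaxed molecules of the two sides at ωB97M-V/def2-TZVP//B3LYP-D3(BJ)/def2-SVP in the gas phase lies 1.7 kcal/mol under the calculated value and counts as a hit.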